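`C[C:4](=[CH2:8])/[CH:2]=[CH:1]/Cl.NC(=O)[CH:5]=[CH2:3]`

Two bonds have to be made: C8-C3 forms and C1-C5 forms. Alongside them, C8-C4, C2-C1 and C3-C5 each drop to a single bond, and C4-C2 rises to a double bond. The diene `C=C(C)/C=C/Cl` and the alkene `C=CC(N)=O` thereby close up to `CC1=C[C@@H](Cl)[C@H](C(N)=O)CC1`, whose ring as drawn has six members. The reacting atoms at the saddle point form a ring of six atoms, exo, with the diene s-cis.

How high is the barrier? Before any number can answer, one has to know what is being counted, and from where. The convention is this: unless something else is named, an energy here is an electronic energy at ωB97M-V/def2-TZVP on geometries from B3LYP-D3(BJ)/def2-SVP in the gas phase, and a barrier is counted from the separated molecules. On those terms the saddle point stands at a 16.3 kcal/mol barrier in electronic energy above the separated molecules at ωB97M-V/def2-TZVP//B3LYP-D3(BJ)/def2-SVP in the gas phase.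

What happens to that figure when the vibrations are let in? With zero-point energy the answer is a 17.9 kcal/mol barrier in electronic energy with zero-point energy above the separated molecules at ωB97M-V/def2-TZVP//B3LYP-D3(BJ)/def2-SVP in the gas phase. For the enthalpy, going from electronic energy to enthalpy at B3LYP-D3(BJ)/def2-SVP in the gas phase moves the barrier, counted from the separated molecules, by 0.9 kcal/mol, which counts as about the same.

And the free energy? The free energy of activation is the difference in free energy between the transition state and the starting point, and it is the quantity that enters the rate constant. Here the computed value is a 30.5 kcal/mol barrier in free energy (harmonic, 1 atm) above the separated molecules at ωB97M-V/def2-TZVP//B3LYP-D3(BJ)/def2-SVP in the gas phase.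

Does the answer depend on who is asked? The geometries can be kept and the energy evaluated by other methods: keeping the structures of the saddle point and of the minima on both sides as B3LYP-D3(BJ)/def2-SVP gave them, the barrier in electronic energy above the separated molecules in the gas phase is 8.7 kcal/mol at B3LYP-D3(BJ)/def2-SVP, 8.7 kcal/mol at B3LYP-D3(BJ)/6-31G(d), 10.2 kcal/mol at PBE0-D3(BJ)/def2-TZVP, 13.4 kcal/mol at ωB97X-D/def2-SVP and 16.3 kcal/mol at ωB97M-V/def2-TZVP. Against the geometry's own method two shifts are worth naming. Set against B3LYP-D3(BJ)/def2-SVP, PBE0-D3(BJ)/def2-TZVP//B3LYP-D3(BJ)/def2-SVP raises the barrier, counted from the separated molecules, by 1.5 kcal/mol, both in electronic energy in the gas phase. Set against B3LYP-D3(BJ)/def2-SVP, ωB97X-D/def2-SVP//B3LYP-D3(BJ)/def2-SVP raises the barrier, counted from the separated molecules, by 4.7 kcal/mol, both in electronic energy in the gas phase.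

Two choices remain inside the free energy: how are the low modes handled, and which standard state is taken? With the low modes treated after Grimme the result is a 31.5 kcal/mol barrier in free energy (low modes after Grimme, 1 atm) above the separated molecules at ωB97M-V/def2-TZVP//B3LYP-D3(BJ)/def2-SVP in the gas phase. Changing the standard state as well leaves a 29.6 kcal/mol barrier in free energy (low modes after Grimme, 1 M) above the separated molecules at ωB97M-V/def2-TZVP//B3LYP-D3(BJ)/def2-SVP in the gas phase.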